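Start with the groups on the reacting atoms, in the reaction as drawn: `C/[N+:8]([CH2-:9])=[CH:3]\C.C[C:4]#[C:6]Br>>C[N:8]1[CH2:9][C:4](C)=[C:6](Br)[C@@H:3]1C`. As drawn, from left to right, this step is a 1,3-dipolar cycloaddition of an azomethine ylide to an alkyne. The ylide `[CH2-:9]/[N+:8](C)=[CH:3]/C` is a chain of three atoms: C3, N8 and C9. The middle atom, N8, carries a methyl group and the formal positive charge. C9, at one end, is a methylene carbon with two hydrogens and the formal negative charge. C3, at the other end, carries one hydrogen and a methyl group; it stands in a double bond to N8, while C9 is joined to N8 by a single bond. The alkyne `C[C:4]#[C:6]Br` has two carbons in its triple bond, and each bears one group: C4 a methyl group, C6 a bromine atom. Neither alkyne carbon carries hydrogen. The ends of the ylide pair off with the alkyne carbons like this: C3 with C6, the carbon with the bromine, and C9 with C4, the carbon with the methyl group. Two bonds form in this step, C3-C6 and C9-C4. C3-N8 drops to a single bond, and C6-C4 drops to a double bond. The product `C[C:4]1=[C:6](Br)[C@H:3](C)[N:8](C)[CH2:9]1` is a five-membered ring of N8, C9, C4, C6 and C3, with its one double bond between C4 and C6. It carries no formal charges. In that ring C3 is a stereocentre bearing one hydrogen and a methyl group, C9 is a ring methylene, C4 still bears its methyl group, C6 its bromine atom and N8 its methyl group. Barriers from the complex of the two partners, in electronic energy, in the gas phase, on geometries optimised at B3LYP-D3(BJ)/def2-SVP. The barriers here count from the complex to which the two molecules first bind: at B3LYP-D3(BJ)/def2-SVP it lies 5.3 kcal/mol below them, and from them the barrier would read -3.7 kcal/mol, a negative number. The depth of the complex is no sharp number here: in a double-zeta basis close partners borrow each other's basis functions, and that lowers both the complex and the transition state by a few kcal/mol against the separated molecules. The barrier of this step: 1.6 kcal/mol at B3LYP-D3(BJ)/def2-SVP; 2.5 kcal/mol at ωB97M-V/def2-TZVP; the move, +0.9 kcal/mol. Over 137 steps of the class, computed alike, that change has a median of +1.1 kcal/mol; its middle eight tenths run from 0.0 kcal/mol to +1.7 kcal/mol: this step lies inside that span. What to allow for on a next step of this class computed alike: 1.1 kcal/mol around the barrier at B3LYP-D3(BJ)/def2-SVP with the class's median added, as in eight of ten or more of these steps. This step's own sum, 2.7 kcal/mol, misses its barrier at ωB97M-V/def2-TZVP by 0.2 kcal/mol: within the allowance; taken as it is, the barrier at B3LYP-D3(BJ)/def2-SVP misses that at ωB97M-V/def2-TZVP by 0.9 kcal/mol; this step is itself among the 137 steps counted.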